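Where on its path does the saddle point of the step `CCC[C@@H:1]1[CH2:5][CH:2]=[N:3]1>>CCC/[CH:1]=[N:3]/[CH:2]=[CH2:5]` lie, and how does that place stand among the other steps of its class?

The bond C5-C1 has to break. Three further bonds change their order: C5-C2 rises to a double bond, N3-C1 rises to a double bond, and C2-N3 drops to a single bond. The reactant `CCC[C@@H:1]1[CH2:5][CH:2]=[N:3]1` is a four-membered ring of C1, C5, C2 and N3, with its one double bond between C2 and N3. The product `[CH2:5]=[CH:2]/[N:3]=[CH:1]/CCC` is an open chain that runs from the propyl group through C1, N3 and C2 to C5, with double bonds between C1 and N3 and between C2 and C5.

As drawn, from left to right, this step is a four-electron ring opening of a 1-azetine.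

Read around the ring, the atoms run C1, C5, C2, N3 and back to C1. C1 is the stereocentre of the reactant: it carries the propyl group and one hydrogen, and it is bonded to C5 and N3. C5 is a methylene carbon between C1 and C2. C2 carries one hydrogen, and N3 carries none. The propyl group therefore sits on one end of the breaking bond, on the carbon next to nitrogen, while the other end, C5, bears hydrogens alone. Hydrogen is the one substituent on C2 and C5, and N3 has no substituent at all.

In the product, C5 is the terminal methylene end of the chain, and C2 is its neighbour, with one hydrogen and a bond to N3, so a vinyl group stands on the nitrogen. C1 is doubly bonded to N3 and keeps its propyl group and its hydrogen, and the stereocentre of the reactant is gone. Each carbon has the same number of hydrogens on both sides of the arrow, so no hydrogen moves, and reactant and product are isomers. The three carbons of the propyl chain keep all their bonds as drawn.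

A bond's progress is the share made of its change in Wiberg bond order from end to end of the path; the energies, electronic, in the gas phase, at B3LYP-D3(BJ)/def2-SVP, count from the minimum at the reactant end of the path. 31.3 kcal/mol up to the saddle point, -8.6 kcal/mol from end to end of the path. At the saddle point C5-C1 measures 2.11 Å (bond order 0.58). There the breaking bond has come 44% of its way; in its class, 284 steps computed alike, the median is 46% and eight of ten lie between 44% and 50%: this step lies at the lower edge of that span, within a point of its end. These steps split at their median reaction energy, -6.2 kcal/mol: the more downhill half has its saddle points at a median of 45%, the other half at 47%: in this class the bonds have come less far at the saddle points of the more downhill steps; this step is of the more downhill half. Three classes, computed alike and ordered by their median reaction energies, each with that median and, behind it, the median of how far the bonds have come at its saddle points: 45 steps of the kind an addition of a singlet carbene to an alkyne (a cyclopropene forms): -66.8 kcal/mol, 26%; 90 steps of the kind a Wolff rearrangement: -23.2 kcal/mol, 40%; this step's own class, 284 steps: -6.2 kcal/mol, 46%. Eight of ten or more of the steps of this step's class keep within 4 points of its median; allow for as much on a next step of the class; less far the more downhill that next step is. At the more reliable ωB97M-V/def2-TZVP the median reaction energy for the Wolff rearrangement would be about -33 kcal/mol in place of -23.2 kcal/mol.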